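A: The bonds to account for in `COC(=O)c1ccc([C:3]2=[CH:1][C:4](=[O:8])[C:9](=[O:2])[N:7]2C)cc1>>COC(=O)c1ccc(/[C:3]([CH:1]=[C:4]=[O:8])=[N:7]\C)cc1.[C-:9]#[O+:2]` are N7-C9 and C9-C4: both break, and C9 departs with O2 as carbon monoxide.

B: What does that leave of the ring?

A: As drawn, the ring has five atoms: N7, C3, C1, C4 and C9. It opens, and C3 keeps its aryl group with the ester while N7 keeps its methyl group. N7-C3 rises to a double bond, C1-C3 drops to a single bond, C4-C1 rises to a double bond, and the departing C9-O2 rises to a triple bond.

A: As drawn, from left to right, this step is a loss of carbon monoxide from a pyrrole-2,3-dione to an imidoylketene.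

B: Where do the structures come from, and what is still open?

A: The saddle point and the minima on both sides were optimised at B3LYP-D3(BJ)/def2-SVP, in the gas phase. Every other level here is a single point on those geometries. Two questions are open: how high does the saddle point stand above the reactant, and how far apart are the barriers from level to level?

B: Start with the geometry's own level.

A: For the energies, what follows is electronic energy at B3LYP-D3(BJ)/def2-SVP in the gas phase wherever nothing else is named, with each barrier counted from the reactant at its lowest located minimum. In the calculation the step costs a 45.2 kcal/mol barrier in electronic energy above the reactant at its lowest located minimum at B3LYP-D3(BJ)/def2-SVP in the gas phase.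

B: Keep those geometries and change the basis set. What comes out?

A: Single points on them yield a 43.1 kcal/mol barrier in electronic energy above the reactant at its lowest located minimum at B3LYP-D3(BJ)/6-31G(d)//B3LYP-D3(BJ)/def2-SVP in the gas phase.

B: And with another functional and another basis set?

A: This time the calculation gives a 48.6 kcal/mol barrier in electronic energy above the reactant at its lowest located minimum at PBE0-D3(BJ)/def2-TZVP//B3LYP-D3(BJ)/def2-SVP in the gas phase.

B: Two levels remain. Which barriers do they give?

A: One single point gives a 43.2 kcal/mol barrier in electronic energy above the reactant at its lowest located minimum at ωB97M-V/def2-TZVP//B3LYP-D3(BJ)/def2-SVP in the gas phase. The other gives a 51.1 kcal/mol barrier in electronic energy above the reactant at its lowest located minimum at ωB97X-D/def2-SVP//B3LYP-D3(BJ)/def2-SVP in the gas phase.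

B: Now the reaction energies. What does the calculation give for the two separate products at each level?

A: The geometry's own level has a reaction energy of 41.4 kcal/mol in electronic energy between the separate, relaxed molecules of the two sides at B3LYP-D3(BJ)/def2-SVP in the gas phase. Then come a reaction energy of 39.1 kcal/mol in electronic energy between the separate, relaxed molecules of the two sides at B3LYP-D3(BJ)/6-31G(d)//B3LYP-D3(BJ)/def2-SVP in the gas phase and a reaction energy of 41.8 kcal/mol in electronic energy between the separate, relaxed molecules of the two sides at PBE0-D3(BJ)/def2-TZVP//B3LYP-D3(BJ)/def2-SVP in the gas phase. Then come a reaction energy of 30.5 kcal/mol in electronic energy between the separate, relaxed molecules of the two sides at ωB97M-V/def2-TZVP//B3LYP-D3(BJ)/def2-SVP in the gas phase and a reaction energy of 43.5 kcal/mol in electronic energy between the separate, relaxed molecules of the two sides at ωB97X-D/def2-SVP//B3LYP-D3(BJ)/def2-SVP in the gas phase.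

B: Back to the barrier, set against the geometry's own level. How far does each one shift?

A: Begin with the basis set: in electronic energy in the gas phase, the change from B3LYP-D3(BJ)/def2-SVP to B3LYP-D3(BJ)/6-31G(d)//B3LYP-D3(BJ)/def2-SVP lowers the barrier, counted from the reactant at its lowest located minimum, by 2.2 kcal/mol. Next, in electronic energy in the gas phase, the change from B3LYP-D3(BJ)/def2-SVP to PBE0-D3(BJ)/def2-TZVP//B3LYP-D3(BJ)/def2-SVP raises the barrier, counted from the reactant at its lowest located minimum, by 3.3 kcal/mol. Then, in electronic energy in the gas phase, the change from B3LYP-D3(BJ)/def2-SVP to ωB97M-V/def2-TZVP//B3LYP-D3(BJ)/def2-SVP lowers the barrier, counted from the reactant at its lowest located minimum, by 2.1 kcal/mol. Finally, in electronic energy in the gas phase, the change from B3LYP-D3(BJ)/def2-SVP to ωB97X-D/def2-SVP//B3LYP-D3(BJ)/def2-SVP raises the barrier, counted from the reactant at its lowest located minimum, by 5.9 kcal/mol.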